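When this pair reaches its saddle point, how much of the new ring actually exists, and what has that cost? The step as drawn runs `[CH:9]#[N+:5][S-:8].C[C:7](C)=[N:4]CC#N>>C[C:7]1(C)[CH:9]=[N:5][S:8][N:4]1CC#N`. As drawn, from left to right, this step is a 1,3-dipolar cycloaddition of a nitrile sulfide to an imine. This way round is computed here as a rival to the other one; whether partners of these two kinds take it in an experiment is not said here. To keep the two apart, partner A is `[CH:9]#[N+:5][S-:8]`, which bears N5, S8 and C9, and partner B is `C[C:7](C)=[N:4]CC#N`, which bears N4 and C7.

Start with what the drawing alone settles. C9 bears one hydrogen and is triply bonded to N5, and N5 bears S8, with a formal positive charge on N5 and a formal negative charge on S8. C7 bears two methyl groups and is doubly bonded to N4, and N4 bears a methylene group that ends in the cyano group. Two bonds form, C9-C7 and S8-N4. C7-N4 drops to a single bond. C9-N5 is drawn triple on the left and double on the right. The product is a five-membered ring.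

The drawing leaves three things open. How stretched are the new contacts at the saddle point? Does charge pass from one partner to the other? And how high is the climb?

Take the contacts. The optimised structure has lengths of 2.08 Å for C9-C7 and 2.59 Å for S8-N4 at the transition state. In the closed ring the same pairs of atoms show a C9-C7 distance of 1.54 Å at the product end of the path and an S8-N4 distance of 1.76 Å. A distance alone leaves open how much bond is present. The charges are IAO charges and the bond orders are of Wiberg's kind, in the IAO basis, at B3LYP-D3(BJ)/def2-SVP. C9-C7 has covered 40% of the way to its product bond order at the transition state, and S8-N4 has covered 30% of the way to its product bond order. The bonds already in place carry a bond order of 2.13 for C9-N5 and a bond order of 1.52 for C7-N4. The saddle point is early, and along the path the bonds change in one stage.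

Is the motion through this point really the making of the new bonds? The saddle point has a single imaginary frequency of 421i cm-1, and of the stretching of the two forming bonds in the imaginary mode, C9-C7 makes up 89%.

Now the charge. Partner A has given up 0.10 e of charge at the transition state, and partner B has taken up 0.10 e of charge at the transition state. Where on partner A does the change sit? S8 carries -0.12 e on S8 at the reactant end of the path and 0.16 e on S8 at the transition state. C9 carries -0.04 e on C9 at the reactant end of the path and -0.06 e on C9 at the transition state.

Only now comes the height of the saddle point. What follows is electronic energy at ωB97M-V/def2-TZVP on geometries from B3LYP-D3(BJ)/def2-SVP in the gas phase wherever nothing else is named, with each barrier counted from the complex of the two partners. The calculation arrives at a barrier in electronic energy above the complex of the two partners at ωB97M-V/def2-TZVP//B3LYP-D3(BJ)/def2-SVP in the gas phase that comes to 25.0 kcal/mol. A barrier by itself leaves open what it is made of. What does it cost to bend each partner into shape, and what do the bent partners give back? The 19.4 kcal/mol of electronic energy to distort partner A, the 10.9 kcal/mol of electronic energy to distort partner B and the electronic interaction energy of -18.9 kcal/mol between them add up to the barrier of 11.4 kcal/mol in electronic energy above the separated molecules at B3LYP-D3(BJ)/def2-SVP in the gas phase. Where does the step end? The path closes with a reaction energy of -28.8 kcal/mol in electronic energy between the minima at the two ends of the path at ωB97M-V/def2-TZVP//B3LYP-D3(BJ)/def2-SVP in the gas phase.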